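Look first at what hangs on the reacting atoms. The diazo partner is the same throughout, `CC(=O)[CH:3]=[N+:5]=[N-:7]`: an acetyl group sits directly on the diazo carbon C3, and from C3 the chain runs through N5 to the end nitrogen N7. The alkyne partner is what changes. In `c1coc([C:4]#[CH:1])n1`, C1 carries a hydrogen and C4 carries the oxazol-2-yl ring. The other three partners are `[CH:1]#[C:4]C(OC)OC`, `[CH:1]#[C:4]C(F)F` and `[CH:1]#[C:4]CC(C)C`, with the dimethoxymethyl, difluoromethyl and isobutyl groups on C4, in that order, and the same hydrogen on C1.

The reaction as drawn for the oxazol-2-yl member is `CC(=O)[CH:3]=[N+:5]=[N-:7].c1coc([C:4]#[CH:1])n1>>CC(=O)[C@H:3]1[N:5]=[N:7][CH:1]=[C:4]1c1ncco1`. Two bonds form in every member, C3-C4 and N7-C1, and the atoms C3, N5, N7, C1 and C4 close into a ring. C3-N5 drops to a single bond, and C1-C4 drops from a triple to a double bond. The acetyl group and the varied group end up on neighbouring ring carbons, C3 and C4.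

Now compare the groups on C4. In the oxazol-2-yl, dimethoxymethyl and difluoromethyl members, the carbon joined to C4 also carries two atoms other than carbon or hydrogen: a ring oxygen and a ring nitrogen, two methoxy oxygens, or two fluorines. The isobutyl group is built differently: a methylene carbon stands on C4, and the branch sits one carbon further out.

From the drawings alone, the forecaster reasoned that C3 would attack as the nucleophilic end, and that groups pulling electron density out of the triple bond would lower the barrier. It reasoned that the conjugated oxazol-2-yl ring would do this best, and that this member should come lowest. The difluoromethyl group should pull by induction with no conjugation to help, and the forecaster expected it second. The dimethoxymethyl group was thought to pull less and to get in the way of the forming bond, which would put it third. The isobutyl group should only donate and obstruct, so it should give the highest barrier.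

One convention needs to be clear for the energies: unless something else is named, barriers are counted from the separated molecules and given in electronic energy, in the gas phase, at ωB97M-V/def2-TZVP//B3LYP-D3(BJ)/def2-SVP.

Now the barriers. The blind forecast that the barriers would rise in the order the oxazol-2-yl member, the difluoromethyl member, the dimethoxymethyl member and the isobutyl member does not hold: in rising order of the barrier in electronic energy above the separated molecules at ωB97M-V/def2-TZVP//B3LYP-D3(BJ)/def2-SVP in the gas phase: the difluoromethyl member, 15.4 kcal/mol, and the dimethoxymethyl member, 15.4 kcal/mol, about the same; the oxazol-2-yl member, 16.6 kcal/mol; the isobutyl member, 18.7 kcal/mol. The calculation shows a range of 3.3 kcal/mol between the lowest and the highest value of the barrier in electronic energy above the separated molecules at ωB97M-V/def2-TZVP//B3LYP-D3(BJ)/def2-SVP in the gas phase in the series.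

What does closing the ring pay in each case? In rising order of the reaction energy in electronic energy between the separate, relaxed molecules of the two sides at ωB97M-V/def2-TZVP//B3LYP-D3(BJ)/def2-SVP in the gas phase: the difluoromethyl member, -53.4 kcal/mol, and the oxazol-2-yl member, -53.2 kcal/mol, about the same; the dimethoxymethyl member, -51.8 kcal/mol; the isobutyl member, -49.6 kcal/mol.

Next come the new bonds themselves. The bond orders are of Wiberg's kind, in the IAO basis, at B3LYP-D3(BJ)/def2-SVP. How far along is the ring closure at the saddle point? The transition state is early in all four members. Member by member, the two forming bonds have made 28% of their change in bond order on average at the transition state of the oxazol-2-yl member, and the two forming bonds have made 29% of their change in bond order on average at the transition state of the dimethoxymethyl member. For the remaining two partners, the two forming bonds have made 28% of their change in bond order on average at the transition state of the difluoromethyl member, and the two forming bonds have made 29% of their change in bond order on average at the transition state of the isobutyl member.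

And how evenly do the two bonds grow? The calculation reports a synchronicity of 0.95 at the transition state of the oxazol-2-yl member, a synchronicity of 0.95 at the transition state of the dimethoxymethyl member and a synchronicity of 0.95 at the transition state of the difluoromethyl member. The isobutyl partner gives a synchronicity of 1.00 at the transition state of the isobutyl member, and at the transition state of the isobutyl member, C3-C4 and N7-C1 are about equally far along.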